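The forecaster thought first of a ring closure: the two ends of a four-atom chain would have to meet. I start from the same drawing. The reactant is `N/C(C=O)=N\O`, the product `Nc1con1O`. With labels the step is `N/[C:9](=[N:8]\O)[CH:3]=[O:6]>>N[c:9]1[n:8](O)[o:6][cH:3]1`. O6 is bound to C3, C3 to C9, C9 to N8. One new bond, N8-O6, forms. Nothing breaks. The reacting atoms make a ring of four.

Now the forecaster's line of thought. The forecaster reasoned that the two double bonds of the chain would have to give up their double-bond character to pay for a single new link. It reasoned that a ring so small should squeeze the angles at all four atoms. The forecaster judged the new bond between two lone-pair-bearing atoms to be weak and repulsive. The amino and hydroxyl groups, it thought, could help somewhat but would not make up for the loss. So the forecaster expected a reaction that costs much energy, and it inferred that the transition state should look like the product. It pictured the ring as almost closed there, and it expected N8-O6 to be still longer than its final single-bond value. For the barrier the forecaster expected a very high figure, and it argued that the cost of the product and poor overlap in the small ring would both feed into it.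

I turn to the calculation. I check the path itself at the start: the path has a single stage. The saddle point carries a single imaginary frequency of 399i cm-1. What about the new bond? The calculation gives N8-O6 measuring 1.82 Å at the transition state, against N8-O6 measuring 1.52 Å at the product end of the path.

I want the bond orders too. A convention is needed here: the bond orders are of Wiberg's kind, in the IAO basis and the charges are IAO charges, at B3LYP-D3(BJ)/def2-SVP. The calculation gives an N8-O6 bond order of 0.62 at the transition state, and N8-O6 has covered 69% of the way to its product bond order. Along the chain I find a C9-N8 bond order of 1.03, a C9-C3 bond order of 1.58 and a C3-O6 bond order of 1.24. For the charges on the two ends, the calculation gives -0.15 e on N8 at the reactant end of the path and -0.34 e on O6. At the saddle point it gives 0.02 e on N8 at the transition state and -0.35 e on O6.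

Now the energies. One convention again: unless something else is named, an energy here is an electronic energy at ωB97M-V/def2-TZVP on geometries from B3LYP-D3(BJ)/def2-SVP in the gas phase, and a barrier is counted from the minimum at the reactant end of the path. The calculation gives a reaction energy of 62.8 kcal/mol in electronic energy between the minima at the two ends of the path at ωB97M-V/def2-TZVP//B3LYP-D3(BJ)/def2-SVP in the gas phase. For the climb it gives a barrier of 71.6 kcal/mol in electronic energy above the minimum at the reactant end of the path at ωB97M-V/def2-TZVP//B3LYP-D3(BJ)/def2-SVP in the gas phase.

I go through the guesses one by one. On the place of the saddle point along the path: the blind forecast that the transition state would be late holds: the transition state is late. On the new bond: the blind forecast of 1.85 Å for N8-O6 at the transition state came out 0.03 Å too long, which counts as a hit. On the height: the blind forecast of 52.0 kcal/mol for the barrier in electronic energy above the minimum at the reactant end of the path at ωB97M-V/def2-TZVP//B3LYP-D3(BJ)/def2-SVP in the gas phase came out 19.6 kcal/mol too low.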